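`[CH3:9][OH:3].CCOC(=O)C(C)(C)[CH:1]=[O:8]`

Notes to self: read the left side as drawn, groups at the reacting atoms, then the arrows. The aldehyde carbon C1 bears one hydrogen and a doubly bonded O8. Its other neighbour is a carbon with four carbon neighbours and no hydrogen: C1, two methyl groups and the carbonyl carbon of the ethyl ester group. The ester's carbonyl carbon stands two bonds from C1, and that second carbon-oxygen double bond carries no label. The partner is methanol: C9 bears three hydrogens and O3, and O3 bears H3. Nothing but hydrogens and O3 sits on C9. The whole reaction: `[CH3:9][OH:3].CCOC(=O)C(C)(C)[CH:1]=[O:8]>>[CH2:9]=[O:3].CCOC(=O)C(C)(C)[CH2:1][OH:8]`.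

The step drawn here, read from left to right, is an uncatalysed transfer of two hydrogens from an alcohol to a carbonyl group.

Now the bonds, methanol side. Two bonds break here, H9-C9 and O3-H3. Of the three hydrogens on C9, H9 is the one that leaves; the two unlabelled ones stay put. The C9-O3 bond rises to a double bond.

Aldehyde side. Two bonds form here, H9-C1 and H3-O8. The C1-O8 bond drops to a single bond. H9 therefore passes from carbon to carbon, and H3 from oxygen to oxygen. The hydrogen already on C1 carries no label and stays where it is. The two methyl groups, the ethyl group and the whole ester group appear nowhere in the list of changing bonds.

What is new on the right: formaldehyde, with two hydrogens on C9 and a bare O3 doubly bonded to it, and a primary alcohol, in which C1 bears two hydrogens, one of them the former H9, and O8 bears the former H3.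

Counted from the separated molecules; in this class two molecules meet at the saddle point; all at B3LYP-D3(BJ)/def2-SVP, geometries and harmonic frequencies too, as ideal gases at 298.15 K and 1 atm each.

From electronic to Gibbs free energy a barrier adds three changes: zero-point energy, thermal enthalpy, and entropy times minus the temperature.

This reaction's barrier: 19.6 kcal/mol in electronic energy, 29.6 kcal/mol in free energy; the correction is +10.0 kcal/mol.

The entropy term alone comes to +13.3 kcal/mol: at the saddle point two molecules move as one unit, and free motion has turned into vibration.

91 reactions counted for the class: a median correction of +9.7 kcal/mol, four in five between +8.9 kcal/mol and +10.4 kcal/mol; here it lies inside that range.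

Adding 9.7 kcal/mol to the electronic barrier of each of these reactions gave the one in free energy to within 0.8 kcal/mol in at least four cases in five: the margin to keep.

Here: 29.3 kcal/mol by the sum, 29.6 kcal/mol by the calculation: 0.3 kcal/mol apart, inside the margin. B3LYP-D3(BJ)/def2-SVP puts this step's electronic barrier too low: on the same geometries ωB97M-V/def2-TZVP gives 28.3 kcal/mol.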